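The methyl member is drawn as `CCC[C:8]#[N+:4][S-:1].C[C:2](C)=[CH2:9]>>CCC[C:8]1=[N:4][S:1][C:2](C)(C)[CH2:9]1`, and the formyl member as `CCC[C:8]#[N+:4][S-:1].C[C:2](C=O)=[CH2:9]>>CCC[C:8]1=[N:4][S:1][C@@:2](C)(C=O)[CH2:9]1`. The two reactions shown share their class: either one, taken from left to right as drawn, is a 1,3-dipolar cycloaddition of a nitrile sulfide to an alkene.

The single change between the two reactions is one group on C2: the methyl member has a methyl group there, and the formyl member has a formyl group in its place. The left-hand side of each reaction holds two separate molecules. One is the nitrile sulfide, a chain of S1, N4 and C8 with a propyl group on C8, a triple bond C8-N4, a positive formal charge on N4 and a negative one on S1. The other is the alkene, with a double bond C9-C2 and a methylene end at C9. The right-hand side holds one molecule with a five-membered ring. Its ring atoms run S1, N4, C8, C9, C2 and back to S1. C8-C9 forms and S1-C2 forms, and these are the two new bonds. C8-N4 drops to a double bond, C9-C2 drops to a single bond, and the formal charges on N4 and S1 are gone. The changed group is bonded directly to C2, an atom whose bonds change: on the left-hand side C2 is a carbon of the double bond, and on the right-hand side it is the ring carbon bonded to S1 and C9.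

Both reaction energies are defined alike: the difference between the separate, relaxed molecules of the two sides, with the left-hand side subtracted; two reaction energies within 1.0 kcal/mol of each other are too close to call; otherwise the more negative one is named as the lower; the four reaction energies are electronic energies, computed at B3LYP-D3(BJ)/def2-SVP; reactants and products keep their gas-phase structures, and the solvent model is applied to these in a single-point calculation. The methyl member has a reaction energy of -42.9 kcal/mol in the gas phase, the formyl member one of -42.0 kcal/mol; neither is named as the lower, since 0.9 kcal/mol is too close to call. In a conductor-like polarizable continuum model of toluene, -41.7 kcal/mol is computed as the reaction energy of the methyl member, -40.1 kcal/mol as that of the formyl member: the methyl member is lower in reaction energy by 1.6 kcal/mol. Run the formyl member's reaction forwards and the methyl member's backwards, on paper: the energy of that exchange is the formyl member's reaction energy less the methyl member's. Between the gas phase and the conductor-like model of toluene the shifts in reaction energy are +1.2 kcal/mol for the methyl member, +1.9 kcal/mol for the formyl member; that takes the difference from +0.9 kcal/mol to +1.6 kcal/mol: a change of 0.7 kcal/mol. For this class the count runs over 1,131 pairs, which draw on 621 reactions: one reaction energy shifts by 1.4 kcal/mol and a pair's difference by 0.4 kcal/mol (median sizes); in eight pairs out of ten the difference changes by 0.8 kcal/mol at most; a lower member can be named in the gas phase in 879 pairs: in the conductor-like model of toluene the same member is lower in 854, the other in 1, and the call is too close in 24; the pairs counted for the class include this pair. For one more pair from the class, the difference in the gas phase serves as the estimate in the conductor-like model of toluene, to within 0.8 kcal/mol eight times out of ten; in 854 of the 879 ranked pairs the lower member stays the same; for a single reaction energy the median shift is 1.4 kcal/mol: at least twice a difference's 0.4 kcal/mol; the counts compare one setting with the other and give no verdict on the continuum model. Held against that rule, this pair's difference changes by 0.7 kcal/mol, within the rule's 0.8 kcal/mol; in the gas phase no lower member can be named, while in the conductor-like model of toluene the methyl member lies lower.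

How often such an estimate holds was counted on some computed cases of the class; for further cases it may hold less often.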